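The forecaster thought at once of a four-centre exchange, and it expected two bonds to be made as two are given up in one motion. Put the structures beside that thought. The reactants are `CC` and `NNC=O`, and with labels on the reacting atoms the whole step reads `C[CH3:3].N[NH:2][CH:9]=O>>C[CH2:3][CH:9]=O.N[NH2:2]`. C3 is a carbon of the hydrocarbon and H3 is a hydrogen on it. N2 is the nitrogen that carries the formyl carbon C9. The bond C3-C9 forms and the bond H3-N2 forms. The bond C3-H3 breaks and the bond N2-C9 breaks. The products are `CCC=O` and `NN`, and the four reacting atoms make a ring of four at the transition state.

What did the forecaster make of the reactants? The forecaster judged that nothing here is activated. It reasoned that the carbon-hydrogen bond is strong and unpolarised. It thought that the lone pair on N2 is shared with the carbonyl group, and that this sharing would have to be sacrificed as the nitrogen and the formyl carbon separate. The forecaster held that the neighbouring nitrogen should make N2 a somewhat better acceptor for the hydrogen. It expected the carbonyl oxygen to take up some negative charge, so that the hydrogen shift should have a mildly protonic flavour. Even so, the forecaster argued that a ring of four would give poor overlap for the shift, and it pictured C3 as a feeble nucleophile. A very high barrier was expected on those grounds.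

And the look of the saddle point? The forecaster reasoned that the transition state should be central. It expected the new carbon-carbon contact to be still well stretched, and it pictured the hydrogen as about equally shared between carbon and nitrogen.

Now to the calculation, geometry to begin with. The ring of four atoms shows 2.15 Å for C3-C9 and 1.20 Å for H3-N2 and 1.54 Å for C3-H3 and 1.60 Å for N2-C9 at the transition state.

How far has each bond come? A word on definitions is needed: charges are IAO charges and bond orders are Wiberg bond orders in the IAO basis, at B3LYP-D3(BJ)/def2-SVP on the data set's geometries. For the two forming bonds the calculation gives C3-C9 with a bond order of 0.38 at the transition state and H3-N2 with a bond order of 0.51. For the two breaking bonds, the bond order of N2-C9 at the transition state, 0.76, is larger than that of C3-H3, 0.27. By both length and bond order, the hydrogen lies further towards nitrogen than in the forecaster's picture of about equal sharing. In terms of progress, C3-H3 stands at 72% of its change in bond order at the transition state, and N2-C9 stands at 39% of its change in bond order. For the ring as a whole, on average the four forming and breaking bonds stand at 51% of their change in bond order. Where does the charge sit? The calculation puts a charge of -0.50 e on C3 and a charge of 0.28 e on H3.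

You now need energies, and a convention for them: unless something else is named, an energy here is an electronic energy at B3LYP-D3/TZVP in the gas phase, and a barrier is counted from the separate reactants, each as the data set optimised it on its own. The energies are the RGD1 data set's own, at B3LYP-D3/TZVP; the set assigned the saddle point to this reaction with a trained classifier and reports no path followed from it at a DFT level; bond orders and charges are ours, at B3LYP-D3(BJ)/def2-SVP on the data set's geometries. The calculation gives a barrier of 78.5 kcal/mol in electronic energy at B3LYP-D3/TZVP in the gas phase (above the separate reactants, each as the data set optimised it on its own). Between the two sides it gives a reaction energy of 18.8 kcal/mol in electronic energy at B3LYP-D3/TZVP in the gas phase (between the molecules of the two sides, each as the data set optimised it on its own). For the back reaction it gives a 59.7 kcal/mol reverse barrier in electronic energy at B3LYP-D3/TZVP in the gas phase (above the separate products, each as the data set optimised it on its own).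

That leaves the guesses, one at a time. On the height: the blind forecast of 78.0 kcal/mol for the barrier in electronic energy at B3LYP-D3/TZVP in the gas phase (above the separate reactants, each as the data set optimised it on its own) came out 0.5 kcal/mol too low, which counts as a hit. On the carbon-carbon contact: the blind forecast of 2.15 Å for C3-C9 at the transition state came out exactly right, which counts as a hit. On the hydrogen and the nitrogen: the forecast of 1.35 Å for H3-N2 came out 0.15 Å too long, which counts as a hit. On the look of the saddle point: the blind forecast that the transition state would be central holds: the transition state is central.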